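I look at the step as drawn: `CCOc1ccc([C:7]2=[CH:8][C:4](=[O:5])[C:1](=[O:10])[O:9]2)cc1>>CCOc1ccc([C:7]([CH:8]=[C:4]=[O:5])=[O:9])cc1.[C-:1]#[O+:10]`. The reactant has a ring of five atoms: C7, C8, C4, C1 and O9. C7 carries a phenyl ring with an ethoxy group para to the ring bond, and it is joined to O9 and to C8. C8 bears one hydrogen. C4 is a carbonyl carbon with O5. C1 is a second carbonyl carbon with O10, and it sits between C4 and O9.

Now I read the change. O9-C1 breaks. C1-C4 breaks. Two bonds break, so C1 leaves with O10 as a separate molecule. The ring is gone. O9-C7 rises to a double bond, C8-C7 drops to a single bond, C4-C8 rises to a double bond, and C1-O10 rises to a triple bond.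

As drawn, from left to right, this step is a loss of carbon monoxide from a furan-2,3-dione to an alpha-oxoketene.

The saddle point and the minima on both sides were optimised at B3LYP-D3(BJ)/def2-SVP. Every other level here is a single point on those geometries. I have two questions. How high is the barrier? How far does that number differ from level to level?

Energies are given in electronic energy at B3LYP-D3(BJ)/def2-SVP in the gas phase, unless something else is named, and a barrier is counted from the reactant at its lowest located minimum.

I take the shifts one level at a time. I start with the same functional name, another basis set and no dispersion term. In electronic energy in the gas phase, the change from B3LYP-D3(BJ)/def2-SVP to B3LYP/6-31G(d)//B3LYP-D3(BJ)/def2-SVP moves the barrier, counted from the reactant at its lowest located minimum, by 0.6 kcal/mol, which counts as about the same. Next I keep the basis set of the geometry's own level and take away the dispersion term alone. At B3LYP-D3(BJ)/def2-SVP, in electronic energy, the D3(BJ) dispersion term moves the barrier, counted from the reactant at its lowest located minimum, by 0.3 kcal/mol, which counts as about the same. Now I leave that functional name and change the basis set as well. In electronic energy in the gas phase, the change from B3LYP-D3(BJ)/def2-SVP to M06-2X/def2-TZVP//B3LYP-D3(BJ)/def2-SVP moves the barrier, counted from the reactant at its lowest located minimum, by 0.8 kcal/mol, which counts as about the same. I move on to the next functional. In electronic energy in the gas phase, the change from B3LYP-D3(BJ)/def2-SVP to ωB97M-V/def2-TZVP//B3LYP-D3(BJ)/def2-SVP moves the barrier, counted from the reactant at its lowest located minimum, by 0.5 kcal/mol, which counts as about the same. One level remains. In electronic energy in the gas phase, the change from B3LYP-D3(BJ)/def2-SVP to ωB97X-D/def2-TZVP//B3LYP-D3(BJ)/def2-SVP raises the barrier, counted from the reactant at its lowest located minimum, by 1.5 kcal/mol.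

That settles the shifts. Now I write down the barriers themselves, in the same order of levels, with the geometry's own level in front. With the saddle point and the minima on both sides kept as optimised at B3LYP-D3(BJ)/def2-SVP, the barrier in electronic energy above the reactant at its lowest located minimum in the gas phase comes to 29.3 kcal/mol at B3LYP-D3(BJ)/def2-SVP, 28.7 kcal/mol at B3LYP/6-31G(d), 29.6 kcal/mol at B3LYP/def2-SVP, 30.1 kcal/mol at M06-2X/def2-TZVP, 28.8 kcal/mol at ωB97M-V/def2-TZVP and 30.8 kcal/mol at ωB97X-D/def2-TZVP.

Now the two sides of the step, in that order again. I begin with a reaction energy of 23.6 kcal/mol in electronic energy between the separate, relaxed molecules of the two sides at B3LYP-D3(BJ)/def2-SVP in the gas phase. Then I note a reaction energy of 21.0 kcal/mol in electronic energy between the separate, relaxed molecules of the two sides at B3LYP/6-31G(d)//B3LYP-D3(BJ)/def2-SVP in the gas phase. Next comes a reaction energy of 20.6 kcal/mol in electronic energy between the separate, relaxed molecules of the two sides at B3LYP/def2-SVP//B3LYP-D3(BJ)/def2-SVP in the gas phase. I add a reaction energy of 16.1 kcal/mol in electronic energy between the separate, relaxed molecules of the two sides at M06-2X/def2-TZVP//B3LYP-D3(BJ)/def2-SVP in the gas phase. Beside it I put a reaction energy of 15.2 kcal/mol in electronic energy between the separate, relaxed molecules of the two sides at ωB97M-V/def2-TZVP//B3LYP-D3(BJ)/def2-SVP in the gas phase. I close with a reaction energy of 17.6 kcal/mol in electronic energy between the separate, relaxed molecules of the two sides at ωB97X-D/def2-TZVP//B3LYP-D3(BJ)/def2-SVP in the gas phase.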